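On seeing the structures, the forecaster thought of the unequal ends of the alkene. The step as drawn is `CC[C:8]#[N+:4][N-:7]C.C[C:6](CO)=[CH2:2]>>CC[C:8]1=[N:4][N:7](C)[CH2:2][C@@:6]1(C)CO`. As drawn, from left to right, this step is a 1,3-dipolar cycloaddition of a nitrile imine to an alkene. Partner A is `CC[C:8]#[N+:4][N-:7]C`, which bears N4, N7 and C8, and partner B is `[CH2:2]=[C:6](C)CO`, which bears C2 and C6. In partner A, N4 stands between C8 and N7. C8 carries an ethyl group and is triply bound to N4, while N7 carries a methyl group and the formal negative charge. In partner B, C2 is a methylene end, and C6 carries a methyl group and a hydroxymethyl group. Two bonds form, C8-C6 and N7-C2, and a five-membered ring closes. C6-C2 drops to a single bond. In the drawn product, C8 is doubly bound to N4, N7 keeps its methyl group inside the ring, and C6 has four carbon neighbours.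

From these structures alone, the forecaster reasoned that C2 would be open to attack as the exposed methylene end. It reasoned that the two groups on C6 would hinder the approach of C8. The forecaster concluded that the forming C8-C6 distance would be the longer of the two at the transition state. The barrier was expected to include the cost of organizing two partners into a cyclic arrangement and the cost of bending the linear chain of partner A. The forecaster judged that both costs would remain when the barrier is counted from the complex of the partners. It reasoned that an exergonic step with long forming bonds should have an early transition state.

The calculation allows these questions to be taken one at a time, beginning with the shape of the path. The path has a single stage. The optimised saddle point has a C8-C6 distance of 2.34 Å at the transition state. The forecast of 2.40 Å for C8-C6 was 0.06 Å too long, which counts as a hit. For the nitrogen-carbon bond, the same structure has an N7-C2 distance of 2.39 Å. The forecast of 2.20 Å for N7-C2 was 0.19 Å too short. In the product, the pair ends with a C8-C6 distance of 1.53 Å at the product end of the path and an N7-C2 distance of 1.46 Å.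

How far have the bonds come at the saddle point? For this question, the charges are IAO charges and the bond orders are of Wiberg's kind, in the IAO basis, at B3LYP-D3(BJ)/def2-SVP. Turning to the two new bonds, the bond order of C8-C6 at the transition state, 0.24, and that of N7-C2, 0.23, are about the same. C8-C6 has covered 24% of the way to its product bond order at the transition state, and N7-C2 has covered 23% of the way to its product bond order. On average the two forming bonds stand at 24% of their change in bond order. Among the bonds present from the start, the computed structure has a bond order of 2.09 for C8-N4, a bond order of 1.64 for C6-C2 and a bond order of 1.43 for N4-N7. The blind forecast that the transition state would be early holds: this is an early transition state.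

Charge also passes between the partners at this point: partner A has given up 0.07 e of charge at the transition state, and partner B has taken up 0.07 e of charge at the transition state. At C8 itself, the path has C8 with a charge of -0.08 e at the reactant end of the path and C8 with a charge of 0.02 e at the transition state. The frontier orbitals of the separate partners offer a further view of the pair. The gap from the HOMO of partner A to the LUMO of partner B at B3LYP-D3(BJ)/def2-SVP, 5.8 eV, is smaller than the gap from the HOMO of partner B to the LUMO of partner A at B3LYP-D3(BJ)/def2-SVP, 6.8 eV.

What remains is the energy of the step. For what comes next, energies are given in free energy (low modes after Grimme, 1 atm) at ωB97M-V/def2-TZVP//B3LYP-D3(BJ)/def2-SVP in the gas phase and a barrier is counted from the complex of the two partners, unless something else is named. The cost of deforming each partner can be set against what the partners gain from each other at the saddle point. The electronic distortion energy of partner A at B3LYP-D3(BJ)/def2-SVP in the gas phase, 10.7 kcal/mol, is larger than that of partner B, 5.7 kcal/mol. Against these costs stands an electronic interaction energy of -12.7 kcal/mol between the two distorted partners at the transition state at B3LYP-D3(BJ)/def2-SVP in the gas phase. Across the whole step, from one end of the path to the other, the calculation arrives at a reaction energy of -58.8 kcal/mol in free energy (low modes after Grimme, 1 atm) between the minima at the two ends of the path at ωB97M-V/def2-TZVP//B3LYP-D3(BJ)/def2-SVP in the gas phase. The last question is the height of the barrier in free energy. Keeping the structures of the saddle point and of the minima on both sides as B3LYP-D3(BJ)/def2-SVP gave them, the barrier in free energy (low modes after Grimme, 1 atm) above the complex of the two partners in the gas phase is 10.5 kcal/mol at B3LYP-D3(BJ)/def2-SVP, 12.7 kcal/mol at M06-2X/6-311+G(d,p), 14.1 kcal/mol at M06-2X/def2-TZVP, 11.1 kcal/mol at PBE0-D3(BJ)/def2-TZVP and 13.0 kcal/mol at ωB97M-V/def2-TZVP. The blind forecast of 22.0 kcal/mol for the barrier in free energy (low modes after Grimme, 1 atm) above the complex of the two partners at ωB97M-V/def2-TZVP//B3LYP-D3(BJ)/def2-SVP in the gas phase was 9.0 kcal/mol too high.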